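Student: In `C=[C:2]1O[C:1](O)=[C:7](N)[N:6]1C>>C=[C:2]1O[C@:1]1(O)/[C:7](N)=[N:6]/C`, what has to happen for the five-membered ring to give a three-membered one, and how high is the barrier?

Tutor: Look at the drawn structures and see what sits on the reacting atoms. The reactant `C=[C:2]1O[C:1](O)=[C:7](N)[N:6]1C` is a five-membered ring. C2 carries an exocyclic methylene group and is bonded to the ring oxygen and to N6. N6 carries a methyl group. C7 carries an amino group, and C1 carries a hydroxyl group and is bonded to the same ring oxygen as C2. In the product `C=[C:2]1O[C@:1]1(O)/[C:7](N)=[N:6]/C`, C1, C2 and that oxygen make up a three-membered ring, and C7 with N6 hangs on C1 as a side chain.

Two bonds change as drawn. C1-C2 forms. N6-C2 breaks. The drawn double bond moves as well: C1-C7 drops to a single bond, and N6-C7 rises to a double bond. The four reacting atoms C1, C2, N6 and C7 form a ring of four at the saddle point.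

What would one say from the structures alone? A forecaster reasoned that C2 shifts from nitrogen to carbon without an orbitally easy way to do it in one go. It expected a strongly polarised saddle point, with positive character on C2 and electron density on N6. The forecaster judged the product to be much the poorer of the two sides, so the barrier should be high in its view. It expected N6-C2 to be stretched well beyond its reactant length, and it expected C1-C2 to be only beginning to form at about the same separation. The forecaster concluded that breaking would run ahead of making.

Now the saddle point itself. The calculation gives C1-C2 at 1.76 Å and N6-C2 at 1.93 Å at the transition state. On the forming bond: the forecast of 2.05 Å for C1-C2 came out 0.29 Å too long. On the breaking bond: the forecast of 2.00 Å for N6-C2 came out 0.07 Å too long, which counts as a hit.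

How far has each bond changed? A word on the quantities used: the bond orders are of Wiberg's kind, in the IAO basis and the charges are IAO charges, at B3LYP-D3(BJ)/def2-SVP on the data set's geometries. The calculation gives a C1-C2 bond order of 0.48 at the transition state and an N6-C2 bond order of 0.46. In shares of the change: C1-C2 has made 50% of its change in bond order, and N6-C2 has made 59% of its change in bond order. On the comparison of the two: the blind forecast that N6-C2 would be further along than C1-C2 at the transition state has the numbers leaning in its favour: they put N6-C2 ahead, though not by enough on every measure for a firm call. The two bonds that carry the double bond show an N6-C7 bond order of 1.43 at the transition state and a C1-C7 bond order of 1.15. For the question of polarity, the calculation finds C2 with a charge of 0.26 e and N6 with a charge of -0.28 e. As to where the saddle point stands between the two sides, the two forming and breaking bonds have made 55% of their change in bond order on average, and this is a central transition state.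

Only now the energies, and a convention comes with them: what follows is electronic energy at B3LYP-D3/TZVP in the gas phase wherever nothing else is named, with each barrier counted from the reactant as the data set optimised it on its own. The RGD1 data set reports no path followed from this saddle point at a DFT level; it assigned the saddle point to this reaction with a trained classifier; the energies, at B3LYP-D3/TZVP, are the set's own, and the bond orders and charges are ours, at B3LYP-D3(BJ)/def2-SVP on the set's geometries.

The calculation gives a 68.0 kcal/mol barrier in electronic energy at B3LYP-D3/TZVP in the gas phase (above the reactant as the data set optimised it on its own). On that number: the blind forecast of 47.0 kcal/mol for the barrier in electronic energy at B3LYP-D3/TZVP in the gas phase (above the reactant as the data set optimised it on its own) came out 21.0 kcal/mol too low. Setting the two sides against each other, the calculation gives a reaction energy in electronic energy at B3LYP-D3/TZVP in the gas phase (between the molecules of the two sides, each as the data set optimised it on its own) that comes to 7.2 kcal/mol. For the way back, from three-membered ring to five-membered ring, it gives a reverse barrier of 60.8 kcal/mol in electronic energy at B3LYP-D3/TZVP in the gas phase (above the product as the data set optimised it on its own).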